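I read the drawing: `CC[N:9]=[N+:4]=[N-:6].c1cc(C[C:7]#[CH:8])co1>>CC[n:9]1[n:4][n:6][c:7](Cc2ccoc2)[cH:8]1`. An ethyl group sits on N9, at one end of the azide chain N9, N4, N6. C8 carries only a hydrogen. C7 carries a methylene group, and that methylene group links it to a furan ring. N9-C8 forms and N6-C7 forms: two new bonds. At the transition state the reacting atoms form a ring of five atoms. As drawn, from left to right, this step is a 1,3-dipolar cycloaddition of an azide to an alkyne.

What would a forecaster make of this from the structures alone? The forecaster reasoned that the ethyl group would leave the azide nearly unchanged. It thought the saturated linker would keep the furan ring out of conjugation with the triple bond. The forecaster judged the pair close to a plain alkyl azide with a terminal alkyl alkyne. It expected a slow thermal process for such a pair. For the end of the path, the forecaster expected a strongly exothermic step. It reasoned that two pi bonds would give way to two new sigma bonds and that a triazole ring would form.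

Now I want numbers. What follows is electronic energy at ωB97M-V/def2-TZVP on geometries from B3LYP-D3(BJ)/def2-SVP in the gas phase, with each barrier counted from the separated molecules, wherever nothing else is named. I go straight to the height of the saddle point. The step has to clear a barrier of 19.4 kcal/mol at ωB97M-V/def2-TZVP//B3LYP-D3(BJ)/def2-SVP in the gas phase, in electronic energy, above the separated molecules. The blind forecast of 25.0 kcal/mol for the barrier in electronic energy above the separated molecules at ωB97M-V/def2-TZVP//B3LYP-D3(BJ)/def2-SVP in the gas phase lies 5.6 kcal/mol over the calculated value.

That number hangs on its zero. The two partners also form a complex at the reactant end of the path, and I can start the count there. That start gives a barrier of 22.4 kcal/mol at ωB97M-V/def2-TZVP//B3LYP-D3(BJ)/def2-SVP in the gas phase, in electronic energy, above the complex of the two partners. I check the gap between the two zeros at the level of the geometries. Counted from the complex of the two partners the barrier in electronic energy at B3LYP-D3(BJ)/def2-SVP in the gas phase is 4.4 kcal/mol higher than counted from the separated molecules. One caution: in a basis of this size each partner borrows the other's basis functions once the two are close, which lowers the complex and the transition state by a few kcal/mol against the separated molecules (basis-set superposition).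

Next I hold the geometries fixed and change only the method. On the geometries optimised at B3LYP-D3(BJ)/def2-SVP, the saddle point's and those of the minima on both sides, the barrier in electronic energy above the separated molecules in the gas phase comes to 13.8 kcal/mol at B3LYP-D3(BJ)/def2-SVP, 19.4 kcal/mol at M06-2X/6-311+G(d,p), 13.5 kcal/mol at PBE0-D3(BJ)/def2-SVP, 16.7 kcal/mol at PBE0-D3(BJ)/def2-TZVP and 19.4 kcal/mol at ωB97M-V/def2-TZVP. I take the differences one by one, each against the same reference. With B3LYP-D3(BJ)/def2-SVP as the reference, PBE0-D3(BJ)/def2-SVP//B3LYP-D3(BJ)/def2-SVP moves the barrier, counted from the separated molecules, by no more than 0.3 kcal/mol, in electronic energy in the gas phase: the two values count as about the same. Then, with B3LYP-D3(BJ)/def2-SVP as the reference, PBE0-D3(BJ)/def2-TZVP//B3LYP-D3(BJ)/def2-SVP gives a barrier, counted from the separated molecules, that is 2.9 kcal/mol higher, in electronic energy in the gas phase. And with B3LYP-D3(BJ)/def2-SVP as the reference, M06-2X/6-311+G(d,p)//B3LYP-D3(BJ)/def2-SVP gives a barrier, counted from the separated molecules, that is 5.6 kcal/mol higher, in electronic energy in the gas phase.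

The path ends at the product, `CCn1cc(Cc2ccoc2)nn1`. The step has a reaction energy of -73.8 kcal/mol at ωB97M-V/def2-TZVP//B3LYP-D3(BJ)/def2-SVP in the gas phase, in electronic energy, between the minima at the two ends of the path. The calculation shows a reaction energy of -76.8 kcal/mol at ωB97M-V/def2-TZVP//B3LYP-D3(BJ)/def2-SVP in the gas phase, in electronic energy, between the separate, relaxed molecules of the two sides. The same step carries a reaction energy of -72.3 kcal/mol at B3LYP-D3(BJ)/def2-SVP in the gas phase, in electronic energy, between the minima at the two ends of the path. The blind forecast of -63.0 kcal/mol for the reaction energy in electronic energy between the separate, relaxed molecules of the two sides at ωB97M-V/def2-TZVP//B3LYP-D3(BJ)/def2-SVP in the gas phase lies 13.8 kcal/mol over the calculated value.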